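`C[C@@H:4]([CH3:3])[Se@@:7](c1ccc(C(F)(F)F)cc1)=[O:5]`

What happens to this selenium compound on its way to propene, and how high is the barrier for that step?

Start at the selenium. As drawn, Se7 carries three groups: the doubly bonded oxygen O5, a benzene ring and the carbon C4. The benzene ring holds a trifluoromethyl group para to selenium, and the drawing gives selenium a defined configuration. C4, next to selenium, bears one hydrogen and two methyl groups. The carbon of one methyl group is labelled C3, and one of its three hydrogens is named H3. The two methyl groups are alike as drawn, so the labels mark one choice out of two. The other methyl group stays a methyl group throughout.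

The reaction as drawn is `C[C@@H:4]([CH3:3])[Se@@:7](c1ccc(C(F)(F)F)cc1)=[O:5]>>C[CH:4]=[CH2:3].FC(F)(F)c1ccc([Se:7][OH:5])cc1`.

As drawn, from left to right, this step is a selenoxide syn elimination.

Now read along the reactant: O5, Se7, C4, C3 and H3 are linked in that order, so O5 and H3 stand at the two ends of one chain. One molecule goes to two, and the changes lie along this chain. H3-C3 breaks and H3-O5 forms, which hands the hydrogen from carbon to the oxygen on selenium. C4-Se7 breaks, and this parts the three-carbon unit from selenium. C3-C4 rises to a double bond.

The new features of the products are these: propene has its double bond between the methylene end C3 and C4, which now bears one hydrogen and the methyl group. On the other side, O5 bears the former H3 and a single bond to Se7, and Se7 bears O5 and the benzene ring.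

Both barriers are electronic energies in the gas phase, counted from the reactant at its lowest located minimum, on geometries from B3LYP-D3(BJ)/def2-SVP. At B3LYP-D3(BJ)/def2-SVP this step's barrier is 17.1 kcal/mol, at ωB97M-V/def2-TZVP 25.4 kcal/mol: a move by +8.3 kcal/mol. Of its class 35 steps are computed alike: for them that move has a median of +7.7 kcal/mol, and eight of ten lie between +6.2 kcal/mol and +8.5 kcal/mol: this step lies inside that span. In eight of ten or more of these steps the class's median, added to the barrier at B3LYP-D3(BJ)/def2-SVP, gave the barrier at ωB97M-V/def2-TZVP to within 1.5 kcal/mol: on a next step of the class computed alike allow for that much. For this step too the sum came within the allowance: 24.8 kcal/mol, 0.6 kcal/mol from its barrier at ωB97M-V/def2-TZVP; taken as it is, the barrier at B3LYP-D3(BJ)/def2-SVP misses that at ωB97M-V/def2-TZVP by 8.3 kcal/mol; this step is one of the 35 steps counted.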